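A: Both reactions start from a four-membered ring holding one oxygen and three carbons, with two methyl groups on one ring carbon. The trimethylsilyl member is drawn `C[Si](C)(C)[C:5]1=[CH:1][O:2][C:4]1(C)C>>C[Si](C)(C)[C:5](=[C:4](C)C)[CH:1]=[O:2]`, and the trifluoroacetyl member is drawn `C[C:4]1(C)[O:2][CH:1]=[C:5]1C(=O)C(F)(F)F>>C[C:4](C)=[C:5](C(=O)C(F)(F)F)[CH:1]=[O:2]`.

B: Which bonds change in both?

A: O2-C4 breaks and the ring opens. C1-C5 drops to a single bond, O2-C1 rises to a double bond and C5-C4 rises to a double bond. Each product is an open chain with an aldehyde end at C1.

B: And the one difference?

A: It is the group on C5, which is trimethylsilyl in one member and trifluoroacetyl in the other. As drawn, that group stays on C5 throughout. C5 is bonded to C4, one of the two atoms of the breaking bond, so the group sits next to that bond and two atoms away from O2.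

B: That leaves three questions. How high is the barrier with each group? How far has O2-C4 come at each transition state? Where does each step end?

A: Start with the energies. Read every energy as electronic energy at ωB97M-V/def2-TZVP on geometries from B3LYP-D3(BJ)/def2-SVP in the gas phase unless the sentence names something else, and every barrier as measured from the reactant at its lowest located minimum. In the calculation, going from the trifluoroacetyl member to the trimethylsilyl member raises the barrier in electronic energy above the reactant at its lowest located minimum at ωB97M-V/def2-TZVP//B3LYP-D3(BJ)/def2-SVP in the gas phase by 5.0 kcal/mol, from 22.4 kcal/mol to 27.4 kcal/mol.

B: Now the saddle points. O2-C4 is the one bond drawn as breaking, and it stands next to the group on C5. How far along is it in each member?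

A: A word on the measure: bond orders are Wiberg bond orders in the IAO basis, at B3LYP-D3(BJ)/def2-SVP. For the breaking bond, the share of its change in bond order that O2-C4 has made at the transition state of the trifluoroacetyl member, 64%, and that at the transition state of the trimethylsilyl member, 60%, are about the same.

B: And where does each saddle point lie on its path?

A: The calculation places it this way: the transition state is late in both members.

B: What about the two open-chain products?

A: For the ring opening as a whole, the reaction energy in electronic energy between the reactant and the product, each at its lowest located minimum at ωB97M-V/def2-TZVP//B3LYP-D3(BJ)/def2-SVP in the gas phase for the trimethylsilyl member, -12.6 kcal/mol, is lower than that for the trifluoroacetyl member, -10.4 kcal/mol.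

B: Do the barriers keep their order with the method used for the geometries?

A: With that method, the barrier in electronic energy above the reactant at its lowest located minimum at B3LYP-D3(BJ)/def2-SVP in the gas phase for the trimethylsilyl member, 24.0 kcal/mol, is higher than that for the trifluoroacetyl member, 18.9 kcal/mol.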